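`[c:2]1(c(F)c(F)c(F)c([c:1]1[C:7]([N:8]([CH:6](C)[CH3:3])[CH2:5]c1ccc(C(=O)NO)cc1)=[O:4])F)F`

At C7 of `[c:2]1(c(F)c(F)c(F)c([c:1]1[C:7]([N:8]([CH:6](C)[CH3:3])[CH2:5]c1ccc(C(=O)NO)cc1)=[O:4])F)F` sit the carbonyl oxygen O4 and the pentafluorophenyl ring, attached through C1, while N8 carries an isopropyl group through C6 and a benzyl group through C5, whose ring bears a hydroxamic acid at its para position. The step is a rotation around the carbon-nitrogen bond of a tertiary amide. The axis is C7-N8, and all labels below follow the drawing. The origin of both geometries and energies is OrbMol v2 (a neural network potential).

The forecaster, working from the drawing alone, treated C7-N8 as a partial double bond fed by the nitrogen lone pair, and reasoned that rotation would break this donation, leaving a pyramidalised nitrogen, its lone pair in the old amide plane, and a stretched axis. A simple dialkyl amide in the gas phase served as the starting estimate, with nothing around the molecule to stabilise the polar planar form. The fluorinated ring was taken to stand almost perpendicular to the amide plane, offering little competing conjugation, while its inductive pull was judged to tighten the amide bond and raise the barrier a little. Crowding by the branched isopropyl and the benzyl group against the ring and oxygen was thought to strain the planar minimum, with pyramidalisation at the saddle relieving part of it, and this effect was weighed as equal or stronger, which put the barrier a little below the simple value. For the rotamers, the forecaster placed the isopropyl methine hydrogen beside O4 and the slim benzyl methylene C5 by the ring at the start, and reasoned that bringing the isopropyl group toward the ortho fluorines would cost a little, leaving the end slightly above the start.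

Barriers count from the first minimum, in gas-phase electronic energy. The calculation yields a climb of 21.0 kcal/mol to the saddle point. The path was traced from one starting conformer. The guess for the barrier, 15.0 kcal/mol, proved 6.0 kcal/mol too low. The step ends 1.3 kcal/mol above its start, leaving a return barrier of 19.7 kcal/mol. For the end minus the start the guess stood at 0.8 kcal/mol, 0.5 kcal/mol too low.

At the top C7-N8 reads 1.42 Å; it is 1.35 Å at the outset and 1.35 Å at the finish. For the axis at the transition state the guess was 1.44 Å, 0.02 Å too long. C6 and C5 trade places: C6 is on the side of O4 at the outset, C5 at the finish. At the top the torsion angle O4-C7-N8-C6 comes to 59°; it is about 0° at the outset and about 170° at the finish. At the outset the torsion O4-C7-N8-C5 is about 175°, at the top -85°, at the finish about 0°. At the top C6 and C5 straddle the carbonyl plane and lean toward O4. The group joined through C6-N8 turns as well: the torsion C3-C6-N8-C5 goes from about -105° through -151° at the top to about -115°. C7-C1 turns as well on the way: the twist about C7-C1 (zero when flat) reads about 30° at the top, against about 80° at the outset and about 80° at the finish. The potential mimics ωB97M-V with def2-TZVPD. C7-C1 moves from 1.52 Å through 1.51 Å at the top to 1.51 Å. The sum of the three bond angles at N8 moves from 360° through about 350° at the top to 360°. Only one of the two ways over the top was computed.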